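`CC(C)C[C:1](=[O:2])[Si:3](C)(C)C>>CC(C)C[C:1][O:2][Si:3](C)(C)C`

`C[Si:3](C)(C)[C:1](c1cccc(C#N)c1)=[O:2]>>C[Si:3](C)(C)[O:2][C:1]c1cccc(C#N)c1`

Each of the two reactions drawn here, read from left to right, is a 1,2-shift of silicon from carbon to oxygen in an acylsilane.

What stays the same in both reactions is the reacting core: a carbonyl carbon, C1, double-bonded to the oxygen O2 and single-bonded to Si3, the silicon of a trimethylsilyl group. In both, the new bond Si3-O2 forms and the bond Si3-C1 breaks, so the silicon passes from carbon to oxygen with its three methyl groups still attached. C1-O2 drops to a single bond. The one group that is changed is the remaining substituent on C1, and it sits directly on the atom that loses its bond to silicon. In the isobutyl member this substituent is an open chain, joined to C1 through its methylene carbon, with the branch point on the next carbon along. In the 3-cyanophenyl member it is a six-membered aromatic ring of carbons, joined to C1 through one ring carbon, with the cyano group in the meta position on that ring, further off from the reacting atoms. Each product is a siloxycarbene: O2 carries the trimethylsilyl group, and C1 has two bonds, one to O2 and one to the changed group.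

The energies at both levels rest on the geometries optimised at B3LYP-D3(BJ)/def2-SVP; the zero of both barriers is the reactant at its lowest located minimum; the barriers are told in electronic energy, in the gas phase; two barriers that lie 1.0 kcal/mol or less apart count as too close to call.

The isobutyl member comes to a barrier of 36.3 kcal/mol at B3LYP/def2-SVP, the 3-cyanophenyl member to one of 34.0 kcal/mol; between the two lies a gap of 2.3 kcal/mol, the 3-cyanophenyl member being the lower.

At B3LYP-D3(BJ)/def2-SVP the calculation gives 37.0 kcal/mol for the isobutyl member and 36.2 kcal/mol for the 3-cyanophenyl member; the gap, 0.8 kcal/mol, is too close to call.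

Between B3LYP/def2-SVP and B3LYP-D3(BJ)/def2-SVP the two barriers move by +0.7 kcal/mol (the isobutyl member) and +2.2 kcal/mol (the 3-cyanophenyl member); the 3-cyanophenyl member's barrier less the isobutyl member's makes a gap of -2.3 kcal/mol before the change and of -0.8 kcal/mol after, a move of 1.5 kcal/mol.

With 98 pairs of 80 reactions of this class counted, the same change of level moves a barrier by 1.6 kcal/mol in the median and a pair's gap by 0.3 kcal/mol, sizes without sign; eight of ten gaps move by 0.5 kcal/mol or less; the order that is called at B3LYP/def2-SVP, in 61 pairs, stands at B3LYP-D3(BJ)/def2-SVP in 56, is turned round in none and is too close to call in 5; this pair is among those counted.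

For a further pair of this class, the gap at B3LYP-D3(BJ)/def2-SVP is usually found within 0.5 kcal/mol of the gap at B3LYP/def2-SVP; against a gap's 0.3 kcal/mol, a barrier's own median move is 1.6 kcal/mol: twice as much or more; none of these numbers says how accurate either level is.

For this pair the gap's move is 1.5 kcal/mol: beyond the 0.5 kcal/mol of eight in ten; the pair's order, called at B3LYP/def2-SVP, comes too close to call at B3LYP-D3(BJ)/def2-SVP.

How often such an estimate holds was counted on some computed cases of the class; for further cases it may hold less often.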